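Which bonds change between the labelled atoms in the step `N#Cc1ccc([C:5]2=[CH:7][CH:1]=[CH:10][CH2:2][S:8](=O)(=O)[CH2:3]2)cc1>>N#Cc1ccc([C:5](/[CH:7]=[CH:1]\[CH:10]=[CH2:2])=[CH2:3])cc1.O=[S:8]=O`, and what barrier does the calculation give for it?

S8 carries two doubly bonded oxygens, and its two carbon neighbours are the methylene carbons C2 and C3. C3 is joined to C5, which bears the para-cyanophenyl group and stands in a double bond to C7. C2 is joined to C10, which carries one hydrogen and stands in a double bond to C1. C7 and C1, each with one hydrogen, are joined by a single bond. The ring holds seven atoms, six carbons and one sulfur.

The step drawn here, read from left to right, is a cheletropic loss of sulfur dioxide from a 2,7-dihydrothiepine 1,1-dioxide to a hexa-1,3,5-triene whose middle double bond is cis along the chain.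

Two bonds break, C2-S8 and C3-S8, and S8 leaves with both its oxygens as the sulfur dioxide on the right of the arrow. C2 and C3 are not joined to each other in the product: the ring opens to a chain of six carbons, running C3, C5, C7, C1, C10, C2. C5-C3 rises to a double bond, C1-C7 rises to a double bond, and C2-C10 rises to a double bond. C7-C5 drops to a single bond, and C10-C1 drops to a single bond. C2 and C3 are the two methylene ends of the triene.

A barrier is counted from the reactant at its lowest located minimum; no structure was relaxed in a solvent model: each such model acts on the gas-phase geometries as they are; barriers are told in electronic energy, at B3LYP-D3(BJ)/def2-SVP. For this step the calculation gives a barrier of 21.3 kcal/mol in the gas phase and of 21.8 kcal/mol in a conductor-like polarizable continuum model of toluene: the change of medium shifts the barrier by +0.5 kcal/mol. Among the steps counted for the class, 137 in all, a median shift of +0.6 kcal/mol is found, and a span of +0.1 kcal/mol to +0.8 kcal/mol for eight of ten; this step belongs to those counted and lies within that span. With a further step of the class in view, the class's rule gives that step's barrier in the conductor-like model of toluene as the one in the gas phase plus 0.6 kcal/mol; the margin that goes with the estimate is 0.5 kcal/mol, the farthest that the span runs from its median; the margin is as wide as the shift scatters in the class and says nothing of a model's accuracy; more than half of the median shift is margin here (0.5 kcal/mol of 0.6 kcal/mol): the direction carries to a further step, the size much less so. On the present step 21.3 kcal/mol plus 0.6 kcal/mol comes out at 21.9 kcal/mol, while the conductor-like model of toluene gives 21.8 kcal/mol; the two lie 0.1 kcal/mol apart, inside the margin; had nothing been added, 0.5 kcal/mol would lie between the two. B3LYP-D3(BJ)/def2-SVP puts this step's gas-phase barrier too low: on the same geometries ωB97M-V/def2-TZVP gives 38.1 kcal/mol.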